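Both reactions pair a nitrone with one and the same alkene, and the two differ in a single group. In the phenyl member the nitrone is `C=[N+]([O-])c1ccccc1`, in the ethyl member it is `C=[N+]([O-])CC`, and the alkene in both is `[CH2:8]=[CH:6]CC#N`, with a cyanomethyl arm on its inner carbon C6 and a terminal carbon C8. The phenyl member runs as `c1ccc([N+:1](=[CH2:3])[O-:4])cc1.N#CC[CH:6]=[CH2:8]>>N#CC[C@@H:6]1[CH2:3][N:1](c2ccccc2)[O:4][CH2:8]1`, and the ethyl member carries the same labels. C3 is the methylene end of the nitrone, and O4 is its formally negative oxygen. C3-C6 and O4-C8 form, while C3-N1 and C6-C8, each drawn double at the start, each drop to a single bond. A ring of five atoms closes through N1, C3, C6, C8 and O4. The varied group stands on N1. That atom gains no new bond itself, but it is directly bonded to both C3 and O4, the two nitrone atoms that do gain one. In the ethyl member N1 carries a saturated carbon, in the phenyl member a ring carbon, and in either product the group stays on N1, now a ring atom.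

The forecaster judged the alkene to be only weakly activated, since the cyano group would act mostly by induction from one carbon away. The forecaster reasoned that the ethyl group would bring no conjugation and would leave the dipolar reactivity of the nitrone intact. The forecaster reasoned that the phenyl group would be conjugated with the nitrone in the starting molecule. That conjugation should spread the charge and should lower the energy of the starting nitrone. The forecaster mistakenly held that it should also lower the occupied orbital that must donate to the alkene, though such conjugation by itself tends to raise that orbital or barely change it. At the transition state the nitrogen would begin to pyramidalize, and part of that conjugation would be given up. The forecaster concluded that the ethyl member would have the lower barrier and guessed a size for the gap.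

Barriers are counted from the separated molecules; unless something else is named they are given in electronic energy, in the gas phase, at ωB97M-V/def2-TZVP//B3LYP-D3(BJ)/def2-SVP. On the direction of the effect, the blind forecast that the ethyl member would have the lower barrier does not hold: the barrier in electronic energy above the separated molecules at ωB97M-V/def2-TZVP//B3LYP-D3(BJ)/def2-SVP in the gas phase for the phenyl member, 7.8 kcal/mol, is lower than that for the ethyl member, 12.0 kcal/mol. The blind forecast of 2.5 kcal/mol for the gap by which the ethyl member would lie below the other, both barriers taken in electronic energy above the separated molecules at ωB97M-V/def2-TZVP//B3LYP-D3(BJ)/def2-SVP in the gas phase, came out 6.7 kcal/mol too large. In the calculation, the barrier in electronic energy above the separated molecules at ωB97M-V/def2-TZVP//B3LYP-D3(BJ)/def2-SVP in the gas phase of the phenyl member lies 4.2 kcal/mol below that of the ethyl member.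

The next place to look is the transition state of each member, where the reacting atoms form a ring of five atoms in an endo arrangement. By bond order is meant the Wiberg bond order in the IAO basis, at B3LYP-D3(BJ)/def2-SVP. How far has C3-C6 come in each member, and how far O4-C8? The two members are about the same in the mean share of their change in bond order that the two forming bonds have made, the share of its change in bond order that C3-C6 has made, the share of its change in bond order that O4-C8 has made and the synchronicity, all at the transition state.

There remains the point where the step ends, the closed ring on one side and the separate molecules on the other. The reaction energy in electronic energy between the separate, relaxed molecules of the two sides at ωB97M-V/def2-TZVP//B3LYP-D3(BJ)/def2-SVP in the gas phase for the ethyl member, -33.7 kcal/mol, is higher than that for the phenyl member, -39.4 kcal/mol.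

Taken from the optimisation that supplied the geometries, the barrier in electronic energy above the separated molecules at B3LYP-D3(BJ)/def2-SVP in the gas phase for the ethyl member, 6.7 kcal/mol, is higher than that for the phenyl member, 1.8 kcal/mol.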